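Let us begin with the ring of atoms in which the bonds change, and for that you need the reaction in front of you: `CO[B:5](OC)[CH2:2]/[CH:3]=[CH:8]/Cl.FC[CH:1]=[O:6]>>CO[B:5](OC)[O:6][C@@H:1](CF)[C@H:8](Cl)[CH:3]=[CH2:2]`. The step drawn here, read from left to right, is an allylboration of an aldehyde.

Which atoms make up that ring at the saddle point? You can walk round them: B5, C2, C3, C8, C1, O6, and back to B5. These six reacting atoms form a chair at the saddle point.

Now take the two molecules in turn. What is the boron partner, `CO[B:5]([CH2:2]/[CH:3]=[CH:8]/Cl)OC`? Its boron atom, B5, carries two methoxy groups and the methylene carbon C2. C2 is bonded to C3, and C3 is joined by a double bond to C8. C8 bears one hydrogen and a chlorine atom. And the other partner, `[O:6]=[CH:1]CF`? That is the aldehyde. Its carbon, C1, has a double bond to O6 and bears one hydrogen and a fluoromethyl group.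

So what stands at the reacting atoms? You have two methoxy oxygens on B5, a chlorine directly on C8, and on C1 a carbon that carries the fluorine. C2 and C3 bear hydrogen alone, and so does O6 bear nothing beyond its bond to C1.

Which bonds change? Count them with me. Two bonds form: C8-C1 is a new carbon-carbon bond, and B5-O6 is a new boron-oxygen bond. One bond breaks: C2-B5 is lost. Three other bonds change their order. C3-C2 rises to a double bond, C8-C3 drops to a single bond, and O6-C1 drops to a single bond.

Where does that leave the atoms in the product, `[CH2:2]=[CH:3][C@@H:8](Cl)[C@H:1](CF)[O:6][B:5](OC)OC`? B5 now carries three oxygens, the two methoxy oxygens and O6. O6 is bonded to C1, which bears its hydrogen and the fluoromethyl group and is joined to C8. C8 bears its hydrogen and the chlorine and is joined to C3. C3 and C2 form a vinyl group with C2 as its methylene end. C1 and C8 are both drawn as stereocentres.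

How far a bond has come means the share that it has made of its change in Wiberg bond order between the path's two ends; energies are electronic, at B3LYP-D3(BJ)/def2-SVP, in the gas phase, counted from the complex of the two partners. The step has a barrier of 10.5 kcal/mol and a reaction energy of -38.8 kcal/mol. The saddle point has C8-C1 at 2.34 Å (bond order 0.25), B5-O6 at 1.60 Å (bond order 0.62) and C2-B5 at 1.73 Å (bond order 0.69). The 67 steps of its class, computed alike, have a median of 38% for how far the three forming and breaking bonds have come at the saddle point, and eight of ten lie between 29% and 45%; here it is 36% on the mean: this step lies inside that span. These steps split at their median reaction energy, -36.4 kcal/mol: the more downhill half has its saddle points at a median of 34%, the other half at 43%: in this class the bonds have come less far at the saddle points of the more downhill steps; this step is of the more downhill half. Beside two other classes computed alike, from the most downhill on, each with its median reaction energy and the median of how far the bonds have come at its saddle points: this step's own class, 67 steps: -36.4 kcal/mol, 38%; 657 steps of the kind a 1,3-dipolar cycloaddition of a diazo compound to an alkene: -23.3 kcal/mol, 34%; 34 steps of the kind a Nazarov cyclisation: -2.8 kcal/mol, 45%. At the more reliable ωB97M-V/def2-TZVP the median reaction energy for the 1,3-dipolar cycloaddition of a diazo compound to an alkene would be about -31 kcal/mol in place of -23.3 kcal/mol.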